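What happens when these two molecules meet, and how should I read the barrier of that step?

Let us start with the groups at the reacting atoms, as drawn: `[CH:1]#[N+:6][CH2-:8].CS[C:7](C)=[CH2:4]>>CS[C@@:7]1(C)[CH2:8][N:6]=[CH:1][CH2:4]1`. The step drawn here, read from left to right, is a 1,3-dipolar cycloaddition of a nitrile ylide to an alkene.

Take the ylide, `[CH:1]#[N+:6][CH2-:8]`, to begin with. It is a chain of three heavy atoms. At one end stands C1, which carries one hydrogen and is triply bonded to N6. N6, in the middle, carries the positive formal charge and is singly bonded to C8. At the other end stands C8, a methylene end with two hydrogens and the negative formal charge. Both ends of this chain bear hydrogen alone.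

The alkene, `[CH2:4]=[C:7](C)SC`, has its double bond between C4 and C7. C4 is a methylene end with two hydrogens. C7 carries no hydrogen: it bears a methyl group and a sulfur atom, and that sulfur carries a methyl group of its own. Every substituent of the alkene stands on C7, and the sulfur is attached directly to that reacting atom.

Now the changes. Two bonds form, both between the two molecules. C1-C4 forms, joining the hydrogen-bearing end of the ylide to the methylene end of the alkene. C8-C7 forms, joining the methylene end of the ylide to the substituted carbon of the alkene. C4-C7 drops to a single bond.

In the product, `CS[C@:7]1(C)[CH2:4][CH:1]=[N:6][CH2:8]1`, the new bonds close a five-membered ring of C1, C4, C7, C8 and N6. N6 now has no formal charge and is doubly bonded to C1, and C7 is a ring carbon bearing the methyl group and the sulfur with its methyl group.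

B3LYP-D3(BJ)/def2-SVP, gas phase, for energies, geometries and harmonic frequencies alike; in this class two molecules meet at the saddle point, and both barriers count from the separated molecules. Added here is the change in zero-point energy, the energy that a molecule's vibrations keep even at absolute zero. A correction of +1.3 kcal/mol leads from 5.2 kcal/mol in electronic energy to 6.5 kcal/mol with zero-point energy. Four in five of 104 counted reactions of the class show a correction from +1.0 kcal/mol to +1.6 kcal/mol, median +1.4 kcal/mol. Adding 1.4 kcal/mol to the electronic barrier of each of these reactions gave the one with zero-point energy to within 0.4 kcal/mol in at least four cases in five: the margin to keep. Here: 6.6 kcal/mol by the sum, 6.5 kcal/mol by the calculation: 0.1 kcal/mol apart, inside the margin.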